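How high is the barrier when the cyclohexyl radical bonds to this substituted alkene, and how long is the new bond at the top of that barrier?

The step as drawn: `COC([C:2]([C@@H](OC(c1ccccc1)=O)c1ccccc1)=[CH2:6])=O.C1[CH:5]CCCC1>>[C@@H](c1ccccc1)(OC(=O)c1ccccc1)[C:2]([CH2:6][CH:5]1CCCCC1)C(=O)OC`

The step is an addition of a carbon radical to the methylene end of an alkene that bears a carbonyl group.

Which bonds change? One bond forms: C6-C5, between the methylene carbon C6 of the substrate and the radical carbon C5 of the cyclohexyl radical. No bond breaks. In the product C6-C2 falls to a single bond, and C2 carries the unpaired electron.

What sits on the reacting atoms? C6 bears two hydrogens and nothing else. C2 bears the methyl ester group and a side carbon, and that side carbon holds a benzoyloxy group and a phenyl ring. C5 bears one hydrogen and lies in the ring of the radical. How much of the alkene bond's change shows at the saddle point, with these groups on C2?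

The substrate has C6-C2 measuring 1.33 Å at the reactant end of the path. The transition state shows C6-C5 of length 2.33 Å at the saddle, beside C6-C2 measuring 1.35 Å in the transition state. For comparison, the computation returns a C6-C5 distance of 1.55 Å at the path's product end, beside a C6-C2 distance of 1.49 Å at the product end.

How high is the climb to that structure? For the energies, gas-phase free energy (low modes after Grimme, at 298 K and 1 atm) is meant, measured from the two partners' complex. A neural network potential named OrbMol v2 provided both energies and geometries. For this pair of partners the calculation arrives at a barrier that comes to 5.0 kcal/mol. One conformer and arrangement of the partners was followed, and a lower one may exist.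

And what is the balance between the two sides of the step? Here the computation yields a reaction energy that comes to -20.1 kcal/mol from start to end of the path. The potential mimics ωB97M-V with def2-TZVPD.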